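I start with what sits on the reacting atoms in `COc1ccccc1[C:9]([O:7][CH2:8][CH:3]=[CH2:5])=[CH2:2]`. C9 carries an aryl ring. That ring has a methoxy group on the carbon next to the point of attachment. C9 also carries O7 and the methylene end C2. From O7 the chain runs to the methylene C8, then to C3, which bears one hydrogen, then to the methylene end C5. So C2, C8, C3 and C5 carry only hydrogen beyond their links in the chain. The aryl group sits on C9 alone. The methoxy group sits on the ring, outside the reacting atoms.

Now I write the change as drawn: `COc1ccccc1[C:9]([O:7][CH2:8][CH:3]=[CH2:5])=[CH2:2]>>COc1ccccc1[C:9](=[O:7])[CH2:2][CH2:5][CH:3]=[CH2:8]`. C2-C5 forms. O7-C8 breaks. C9-O7 rises to a double bond, and C8-C3 rises to a double bond as well. C2-C9 drops to a single bond, and C3-C5 drops to a single bond. I trace the ring: C2, C9, O7, C8, C3, C5. That makes six atoms. I end at `[CH2:8]=[CH:3][CH2:5][CH2:2][C:9](=[O:7])c1ccccc1OC`, a ketone at C9 with an alkene between C3 and C8.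

Where is the fork? Both paths make and break these same bonds, from the same start to the same product. They go by two names, chair and boat. On the chair path the six atoms lie roughly as in the chair form of cyclohexane at the saddle point. On the boat path they lie roughly as in its boat form.

What would one expect from the structures? The forecaster reasoned that the two partial bonds would be staggered in the chair. The forecaster pictured C9 and C3 lying roughly above one another in the boat. The forecaster argued that this eclipsed arrangement would cost energy through repulsion between electron pairs. The forecaster judged that the allyl part would offer no end group to favour the boat. The forecaster thought that conjugation of the aryl group with the forming carbonyl would be open to both shapes. The methoxy group should perturb the ether oxygen only weakly. The aryl group on C9 should stand nearer C3 in the boat, and that should widen the gap slightly. The forecaster expected that the chair path would have the lower barrier, and that the boat barrier would stand above it by a definite gap.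

Here the level is ωB97M-V/def2-TZVP//B3LYP-D3(BJ)/def2-SVP in the gas phase, energies are told in electronic energy and a barrier is measured from the reactant at its lowest located minimum, save where something else is named. On the order of the two barriers, the blind forecast that the chair path would have the lower barrier holds: the barrier in electronic energy above the reactant at its lowest located minimum at ωB97M-V/def2-TZVP//B3LYP-D3(BJ)/def2-SVP in the gas phase on the chair path, 28.4 kcal/mol, is lower than that on the boat path, 33.8 kcal/mol. The blind forecast of 6.0 kcal/mol for the gap by which the chair path would lie below the other, both barriers taken in electronic energy above the reactant at its lowest located minimum at ωB97M-V/def2-TZVP//B3LYP-D3(BJ)/def2-SVP in the gas phase, came out 0.6 kcal/mol too large, which counts as a hit.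

Now I fix the result. The chair path is favoured over the boat path, of the paths computed, and the barrier in electronic energy above the reactant at its lowest located minimum at ωB97M-V/def2-TZVP//B3LYP-D3(BJ)/def2-SVP in the gas phase of the boat path lies 5.4 kcal/mol above that of the chair path.

How do the two paths end? The reaction energy in electronic energy between the reactant and the product, each at its lowest located minimum at ωB97M-V/def2-TZVP//B3LYP-D3(BJ)/def2-SVP in the gas phase on the chair path, -21.7 kcal/mol, and that on the boat path, -21.7 kcal/mol, are about the same.

I move to the transition states. By bond order is meant the Wiberg bond order in the IAO basis, at B3LYP-D3(BJ)/def2-SVP. Where on the path do they stand? The transition state is central in both paths. Next, the shared ground. The two paths are about the same in the mean share of their change in bond order that the two forming and breaking bonds have made and the share of its change in bond order that C2-C5 has made, all at the transition state.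

I turn to what differs. I take the breaking bond O7-C8 on each path. The share of its change in bond order that O7-C8 has made at the chair transition state, 49%, is smaller than that at the boat transition state, 55%. I stay on the boat path and set its two drawn bonds side by side. O7-C8 is further along than C2-C5 at the boat transition state. Then I compare synchronicity. The synchronicity at the boat transition state, 0.70, is smaller than that at the chair transition state, 0.81.

One thing remains: the barriers from the method that made the geometries. The barrier in electronic energy above the reactant at its lowest located minimum at B3LYP-D3(BJ)/def2-SVP in the gas phase on the boat path, 28.0 kcal/mol, is higher than that on the chair path, 23.6 kcal/mol.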